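`C/[N:9]=[N+:4](\C)[N-:3]c1c(F)c(F)c(F)c(F)c1F.Cl[C:5]#[CH:1]>>C[N:9]1[N:4](C)[N:3](c2c(F)c(F)c(F)c(F)c2F)[C:5](Cl)=[CH:1]1`

`C/[N:9]=[N+:4](\C)[N-:3]c1cccc(F)c1.Cl[C:5]#[CH:1]>>C[N:9]1[N:4](C)[N:3](c2cccc(F)c2)[C:5](Cl)=[CH:1]1`

The pair shown is made of two reactions of a single class: from left to right as drawn, a 1,3-dipolar cycloaddition of an azimine to an alkyne each time.

The pentafluorophenyl member and the 3-fluorophenyl member differ in one group, the aryl ring on N3. In the pentafluorophenyl member, five fluorine atoms occupy all the ring positions besides the carbon bonded to N3; the 3-fluorophenyl member has one fluorine atom, at the meta position, and four ring hydrogens. On the left-hand side of each reaction stand two molecules. One is an azimine, a chain of three nitrogen atoms, N9, N4 and N3, with a methyl group on N9, a methyl group on N4 and the aryl group on N3; N9 and N4 share a double bond, N4 carries a formal positive charge and N3 a formal negative charge. The other is the alkyne, with a triple bond C1-C5, chlorine on C5 and hydrogen on C1. On the right-hand side stands one molecule, a ring of five atoms in the order N9, N4, N3, C5, C1. It has two bonds that the left-hand side lacks: N9-C1 and N3-C5. N9-N4 drops to a single bond, C1-C5 drops to a double bond, and the two formal charges are gone. The aryl group stands on N3 on both sides, directly on an atom whose bonds change. The fluorine atoms lie further off, on ring carbons beyond the one bonded to N3.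

Reaction energies are ranked with their signs, the more negative being the lower, and not ranked at 1.0 kcal/mol or less apart; structures are not part of the comparison: reactants and products are those optimised at B3LYP-D3(BJ)/def2-SVP for both levels; only the level changes; the reaction energies stay electronic and in the gas phase; one definition serves both members: right-hand side less left-hand side, taken between the separate, relaxed molecules of the two sides.

At B3LYP-D3(BJ)/def2-SVP the reaction energy of the pentafluorophenyl member is -59.0 kcal/mol and that of the 3-fluorophenyl member -59.4 kcal/mol: a difference of 0.4 kcal/mol, too close to call.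

The pentafluorophenyl member's reaction energy at B3LYP-D3(BJ)/def2-TZVP amounts to -49.5 kcal/mol, the 3-fluorophenyl member's to -51.5 kcal/mol; the 3-fluorophenyl member's reaction energy is the lower of the two, by 2.0 kcal/mol.

On paper, the 3-fluorophenyl member's reaction forwards and the pentafluorophenyl member's backwards add up to an exchange, whose energy is the 3-fluorophenyl member's reaction energy less the pentafluorophenyl member's.

On going from B3LYP-D3(BJ)/def2-SVP to B3LYP-D3(BJ)/def2-TZVP the reaction energy of the pentafluorophenyl member shifts by +9.5 kcal/mol, the one of the 3-fluorophenyl member by +7.9 kcal/mol; the difference reads -0.4 kcal/mol at B3LYP-D3(BJ)/def2-SVP and -2.0 kcal/mol at B3LYP-D3(BJ)/def2-TZVP and so changes by 1.6 kcal/mol.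

From 377 reactions of this class 570 pairs were formed and counted: signs aside, the median is 9.5 kcal/mol for a reaction energy's shift and 1.1 kcal/mol for a difference's change, and 1.8 kcal/mol bounds the change in eight pairs out of ten; ranking is possible at B3LYP-D3(BJ)/def2-SVP for 447 pairs: at B3LYP-D3(BJ)/def2-TZVP the ranking comes out the same in 411, opposite in none, too close to call in 36; this pair was itself counted.

Looking ahead to the next pair of this class, the difference at B3LYP-D3(BJ)/def2-TZVP can be put equal to the one at B3LYP-D3(BJ)/def2-SVP, a rule that is off by 1.8 kcal/mol or less eight times out of ten; of the 447 ranked pairs the ranking survives in 411; one reaction energy alone shifts by 9.5 kcal/mol in the median, at least double the 1.1 kcal/mol of a difference; what is measured is the change of level, not the error of either level.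

This pair: a change of 1.6 kcal/mol in the difference, within the 1.8 kcal/mol that covers eight pairs in ten; the call is too close at B3LYP-D3(BJ)/def2-SVP; at B3LYP-D3(BJ)/def2-TZVP the lower reaction energy belongs to the 3-fluorophenyl member.

How often such an estimate holds was counted on some computed cases of the class; for further cases it may hold less often.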